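The bonds that change can be read from the labelled reaction `C[C-:8]=[N+:9]=[C:6](N)[CH2:2][CH3:7]>>C[C:8](=[N:9][C:6](N)=[CH2:2])[CH3:7]`. As drawn, the reactant is a chain in which a formally positive nitrogen is doubly bonded to two carbons, one of them formally negative and methyl-substituted, the other bearing an amino group and an ethyl group. The terminal methyl of the ethyl group migrates: C7-C2 breaks and C7-C8 forms.

In e, and in the order reactant end of the path, transition state, product end, the labelled atoms bear these IAO charges, at B3LYP-D3(BJ)/def2-SVP: C8 -0.12, 0.05, 0.21; C7 -0.38, -0.42, -0.42; C2 -0.24, -0.29, -0.45; C6 0.17, 0.19, 0.22; N9 -0.10, -0.24, -0.29. N9 is the central nitrogen of the chain, drawn with a formal positive charge in the reactant and as a neutral imine nitrogen in the product, and the largest shift toward negative charge among the labelled atoms on the way to the transition state is N9's: 0.14 e. N9 is an end of neither C7-C2 nor C7-C8; it sits between C6 and C8, directly bonded to the carbon that receives the methyl group. C8 is the carbon drawn with the formal negative charge in the reactant and as the imine carbon with two methyl groups in the product, and on the way to the transition state C8 has become more positive by 0.17 e: the largest such shift among the labelled atoms. Of the whole shift in charge on the labelled atoms about half lies before the transition state.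

Bond by bond, the Wiberg order (IAO basis, at B3LYP-D3(BJ)/def2-SVP) at the reactant end of the path, the transition state, the product end: C7-C8 0.00, 0.42, 1.02; C7-C2 1.03, 0.53, 0.01; C6-C2 0.99, 1.32, 1.71; C6-N9 1.58, 1.29, 1.08. Over the bonds that form or break (C7-C8 and C7-C2), and not over those that only change their order, the synchronicity at the transition state comes to 0.91; at 1 all of them would have gone through the same share of their change in bond order. C7-C2 is the bond between the methyl and the methylene carbon of the ethyl group, the methylene being drawn as a terminal alkene carbon in the product, and C7-C2 makes up 72% of the stretching of the two forming and breaking bonds in the transition state's imaginary mode (651i cm-1): the largest share. For the migration of the methyl group C7 the calculation gives a barrier in electronic energy above the minimum at the reactant end of the path at ωB97M-V/def2-TZVP//B3LYP-D3(BJ)/def2-SVP in the gas phase that comes to 58.6 kcal/mol.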